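I start with the drawing: `Br[C:2]#[N+:6][O-:8].C[C:7](C)=[CH:3]c1ccc(Cl)cc1>>C[C:7]1(C)[C:2](Br)=[N:6][O:8][C@@H:3]1c1ccc(Cl)cc1`. On the left, C2 carries a bromine atom and a triple bond to N6. N6 bears a formal plus charge. O8 is bonded to N6 and bears a formal minus charge. So C2 and O8 are the two ends of a three-atom chain, with N6 in the middle. The other partner has a carbon-carbon double bond, C7 to C3. C7 carries two methyl groups. C3 carries one hydrogen and a benzene ring with a chlorine atom para to the link. The step drawn here, read from left to right, is a 1,3-dipolar cycloaddition of a nitrile oxide to an alkene.

Now I read the right side. C2 is bonded to C7, and O8 is bonded to C3. So two bonds form: C2-C7 and O8-C3. The chain and the former double bond close a ring of five atoms: C7, C2, N6, O8, C3. C7-C3 drops to a single bond. C2-N6 is drawn double on the right. Bromine stays on C2, both methyl groups stay on C7, and the chlorophenyl ring stays on C3. The formal charges on N6 and O8 are gone. That settles what the drawing can tell me. I move on to the path.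

I fix my terms now. The setting, unless another is named: electronic energy, B3LYP-D3(BJ)/def2-SVP, the gas phase, with a barrier measured from the complex of the two partners. The bond orders are of Wiberg's kind, in the IAO basis.

Where does the transition state lie? The transition state comes at 24% of the stretch of the path in which the bonds change. The atoms to look at there are C2, C7, O8 and C3. 24% into the stretch of the path in which the bonds change, the electronic energy at B3LYP-D3(BJ)/def2-SVP in the gas phase stands at 13.6 kcal/mol above the complex of the two partners; C2-C7 is 2.28 Å long (bond order 0.25), O8-C3 is 2.45 Å long (0.17).

How high is the barrier? The calculation gives a barrier of 13.6 kcal/mol in electronic energy above the complex of the two partners at B3LYP-D3(BJ)/def2-SVP in the gas phase. Beside it stands a barrier of 17.4 kcal/mol in electronic energy above the complex of the two partners at ωB97M-V/def2-TZVP//B3LYP-D3(BJ)/def2-SVP in the gas phase.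

How far have the two forming bonds come at the transition state? At the transition state the two forming bonds stand, on average, at 22% of their change in bond order; under 40% counts as early and over 60% as late, so it is early; the per cent of the stretch measures something else, the place on the way.

Do C2-C7 and O8-C3 change together or one after the other? Along the path O8-C3 lags behind C2-C7. Each bond has its own mark. C2-C7 has made half of its change by 39% of the stretch of the path in which the bonds change, and O8-C3 has made half of its change by 55% of that stretch. Along the path the bonds change in one stage.

I turn to C2-C7 and O8-C3 once more. 100% into the stretch of the path in which the bonds change, the electronic energy at B3LYP-D3(BJ)/def2-SVP in the gas phase stands at 33.1 kcal/mol below the complex of the two partners; C2-C7 is 1.55 Å long (bond order 0.95), O8-C3 is 1.58 Å long (0.84). The path goes on beyond the point at 100% of that stretch: the energy there is still 9.0 kcal/mol above the minimum at the product end of the path. The calculation gives a reaction energy of -42.1 kcal/mol in electronic energy between the minima at the two ends of the path at B3LYP-D3(BJ)/def2-SVP in the gas phase. With the geometries unchanged, a better level, ωB97M-V/def2-TZVP, gives this step a reaction energy of -52.8 kcal/mol.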